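Start with what hangs on the reacting atoms in `[CH2:7]=[O+:8][O-:4].Fc1c(F)c(F)c(C[OH:2])c(F)c1F>>Fc1c(F)c(F)c(C[O:2][CH2:7][O:8][OH:4])c(F)c1F`. O2 is the oxygen of a plain hydroxyl group, and it sits on a benzylic methylene carbon that carries a ring with five fluorine atoms. H2 is the hydroxyl hydrogen on that oxygen. C7 is a bare methylene end with two hydrogens, double-bonded to O8. O8 carries a formal positive charge, and O4, the terminal oxygen bonded to it, carries a formal negative charge.

The step drawn here, read from left to right, is a gas-phase addition of the O-H bond of a single water or alcohol molecule across a carbonyl oxide.

Partner A is `[CH2:7]=[O+:8][O-:4]`, which bears O4, C7 and O8, and partner B is `[OH:2]Cc1c(F)c(F)c(F)c(F)c1F`, which bears H2 and O2.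

To get from left to right, two bonds form and one breaks. C7-O2 forms, O4-H2 forms, and O2-H2 breaks. C7-O8 drops to a single bond. In the product, O2 and O8 both sit on C7, and H2 has moved onto O4.

The forecaster reasoned that the positive charge on O8 would pull electron density from C7 and make that carbon strongly electrophilic. It reasoned that the negative charge on O4 would make that oxygen a good proton acceptor. The forecaster thought the fluorinated ring would make O2 somewhat less nucleophilic and H2 more acidic. It judged that these two effects would roughly cancel, and it expected a positive barrier above the separated molecules. The forecaster pictured the bond from C7 to O2 as partly formed at the transition state. It expected O2-H2 to be stretched only modestly there. The forecaster reasoned that the attack of O2 on C7 would trigger a shift of charge that would then pull the proton across. It concluded that C7-O2 would be further along than O2-H2.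

Now the saddle point itself. The optimised structure has lengths of 2.03 Å for C7-O2 and 1.50 Å for O4-H2 and 1.06 Å for O2-H2 at the transition state. On the new carbon-oxygen contact, the forecast of 1.90 Å for C7-O2 is 0.13 Å shorter than the calculated value and counts as a hit. The forecast of 1.03 Å for O2-H2 is 0.03 Å shorter than the calculated value and counts as a hit. Turning to the proton in flight, along the path O4-H2 and O2-H2 change together.

A second yardstick helps here: the charges are IAO charges and the bond orders are of Wiberg's kind, in the IAO basis, at B3LYP-D3(BJ)/def2-SVP. C7-O2 has made 32% of its change in bond order at the transition state, O4-H2 has made 19% of its change in bond order, and O2-H2 has made 18% of its change in bond order. The blind forecast that C7-O2 would be further along than O2-H2 at the transition state has the numbers leaning in its favour: they put C7-O2 ahead, though not by enough on every measure for a firm call. Seen over the whole path, along the path the bonds change in one stage, and the transition state is early.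

Which partner gives electrons on the way in? Partner B has given up 0.07 e of charge at the transition state, and partner A has taken up 0.07 e of charge at the transition state. The frontier orbitals come next: the gap from the HOMO of partner A to the LUMO of partner B at B3LYP-D3(BJ)/def2-SVP, 5.5 eV, is larger than the gap from the HOMO of partner B to the LUMO of partner A at B3LYP-D3(BJ)/def2-SVP, 4.8 eV.

A chemist at this point wants the energy picture. For that, what follows is electronic energy at ωB97M-V/def2-TZVP on geometries from B3LYP-D3(BJ)/def2-SVP in the gas phase wherever nothing else is named, with each barrier counted from the separated molecules. Bending the two partners into shape has a price, and the electronic distortion energy of partner B at B3LYP-D3(BJ)/def2-SVP in the gas phase, 6.0 kcal/mol, is smaller than that of partner A, 12.4 kcal/mol. Against that price stands an electronic interaction energy of -29.5 kcal/mol between the two distorted partners at the transition state at B3LYP-D3(BJ)/def2-SVP in the gas phase.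

How high is the barrier, then? The calculation arrives at a barrier in electronic energy above the separated molecules at ωB97M-V/def2-TZVP//B3LYP-D3(BJ)/def2-SVP in the gas phase that comes to -7.7 kcal/mol. Beside it stands a barrier in electronic energy above the complex of the two partners at ωB97M-V/def2-TZVP//B3LYP-D3(BJ)/def2-SVP in the gas phase that comes to 5.4 kcal/mol.

The minus sign means that the saddle point lies below the separated molecules, which first bind to a complex 13.1 kcal/mol below them.

The blind forecast of 3.0 kcal/mol for the barrier in electronic energy above the separated molecules at ωB97M-V/def2-TZVP//B3LYP-D3(BJ)/def2-SVP in the gas phase lies 10.7 kcal/mol over the calculated value.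

At the far end of the step stands a reaction energy of -54.8 kcal/mol in electronic energy between the separate, relaxed molecules of the two sides at ωB97M-V/def2-TZVP//B3LYP-D3(BJ)/def2-SVP in the gas phase.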